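What exactly changes, atom by atom, in this step?

Let us begin with what the drawing puts at the reacting atoms: `CC(C)Cc1cc[c:7](-[c:9]2[n:4][o:5][c:3](=O)[o:6]2)cn1>>CC(C)Cc1cc[c:7]([N:4]=[C:9]=[O:6])cn1.O=[C:3]=[O:5]`. On the left, C7 is a carbon of a pyridine ring. Both of its ring neighbours carry hydrogen, and one of those neighbours is bonded to the ring nitrogen. The other carbon bonded to that nitrogen bears an isobutyl group. C7 itself carries a dioxazolone, attached through C9. None of the six labelled atoms carries a hydrogen.

As drawn, from left to right, this step is a loss of carbon dioxide from a dioxazolone to an isocyanate (the Lossen type).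

The dioxazolone is a five-membered ring. Its atoms run C9, N4, O5, C3, O6 and back to C9. C3 also bears a carbonyl oxygen outside the ring, which gives it three oxygen partners in all. C9 has the pyridine carbon C7 as its partner outside the ring.

The right side holds two molecules. One is the pyridine with an isocyanate group on C7, and the chain of that group runs C7, N4, C9, O6. The other is carbon dioxide, made up of C3, O5 and the carbonyl oxygen.

C7 passes from C9 to N4: C7-N4 is the new bond, and C7-C9 is lost. N4-O5 breaks, and C3-O6 breaks as well. C9-O6 rises to a double bond in the isocyanate group. O5-C3 rises to a double bond in carbon dioxide.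

Electronic energies in the gas phase are used throughout; each reaction energy is taken between the separate, relaxed molecules of the two sides; the geometries come from B3LYP-D3(BJ)/def2-SVP and stay the same at both levels. The reaction energy of this step is -40.9 kcal/mol at B3LYP-D3(BJ)/def2-SVP, -37.6 kcal/mol at ωB97M-V/def2-TZVP; that is a shift of +3.3 kcal/mol. For this class (256 counted steps), the median shift is +3.1 kcal/mol and eight of ten fall between +2.8 kcal/mol and +3.5 kcal/mol; this step is among those counted and lies inside that span. For a further step in this class, the reaction energy at ωB97M-V/def2-TZVP is estimated as the one at B3LYP-D3(BJ)/def2-SVP plus 3.1 kcal/mol, allowing 0.4 kcal/mol, as far as that span reaches from the median; the margin tells how well the one level can stand in for the other in this class, not how accurate either is. Applied to this step, the rule turns -40.9 kcal/mol into -37.8 kcal/mol (plus 3.1 kcal/mol), where ωB97M-V/def2-TZVP gives -37.6 kcal/mol; the difference, 0.2 kcal/mol, is inside the margin.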